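`C=[C:7]=[N:1][C:4](C)=[C:3]=C`

Bonds to be made and broken, all among C7, N1, C4 and C3, as drawn: `C=[C:7]=[N:1][C:4](C)=[C:3]=C>>C=[C:7]1[C:3](=C)[C:4](C)=[N:1]1`. In this step, as in every member of its class, a carbon-carbon bond forms, a carbon-nitrogen single bond becomes a double bond, a carbon-carbon double bond becomes a single bond and a carbon-nitrogen double bond becomes a single bond; the members are steps that start from one molecule, all from a public data set and recomputed here. Of a structure only the changing bonds, and which of them have an atom in common, decide on membership; 10 non-hydrogen atoms is the largest member's size.

The reactant is one open chain of six heavy atoms with a methyl branch. A methylene end is double-bonded to C7, and C7 is double-bonded to N1, giving C7 a double bond on each side and no hydrogen. N1 carries a single bond to C4 and nothing else. C4 bears the methyl group and is double-bonded to C3. C3 again has a double bond on each side, the other one going to a second methylene end. Along the chain, N1 and C4 lie between C7 and C3. The new C7-C3 bond forms across that gap. C4-C3 drops to a single bond, C4-N1 rises to a double bond, and N1-C7 drops to a single bond. The product is a four-membered ring of C7, C3, C4 and N1. C7 and C3 each bear a methylene group outside the ring, and C4 bears the methyl group and the ring's one double bond, to N1.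

B3LYP-D3(BJ)/def2-SVP, gas phase, for energies, geometries and harmonic frequencies alike; in this class one molecule passes through the saddle point, and both barriers count from the minimum at the reactant end of the path. To the electronic barrier is added the change in zero-point energy, the energy that a molecule's vibrations keep even at absolute zero. This step's barrier is 29.5 kcal/mol in electronic energy and 29.0 kcal/mol with zero-point energy: a correction of -0.5 kcal/mol. 190 steps counted for the class: a median correction of -0.9 kcal/mol, four in five between -1.7 kcal/mol and -0.4 kcal/mol; this step's correction lies inside that range. With only the electronic barrier of a further step in hand: take off 0.9 kcal/mol, keep 0.8 kcal/mol as margin; at least four of five counted steps lay inside. Here: 29.5 kcal/mol less 0.9 kcal/mol leaves 28.6 kcal/mol, against 29.0 kcal/mol computed: 0.4 kcal/mol apart, inside the margin.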